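Going by `C/[N:4]=[CH:2]/[C:7](C(F)(F)F)=[N+:9]=[N-:6]>>C[n:4]1[cH:2][c:7](C(F)(F)F)[n:9][n:6]1`, the bond to make is N4-N6, and no bond has to be broken outright. The step drawn here, read from left to right, is a ring closure of an alpha-diazoimine to a 1,2,3-triazole. The starting material carries a chain of five atoms, running N4, C2, C7, N9, N6. N4 is the imine nitrogen: it bears a methyl group and is double-bonded to C2. C2 carries one hydrogen and a single bond to C7. C7 is the diazo carbon and holds the trifluoromethyl group. The diazo unit runs on from it through N9, drawn with the positive charge, to N6, the end nitrogen, drawn with the negative charge. The two ends of the chain are N4 and N6, and N4-N6 closes a five-membered ring, the triazole of `C[n:4]1[cH:2][c:7](C(F)(F)F)[n:9][n:6]1`. N4-C2 and C7-N9 drop to single bonds and C2-C7 rises to a double bond. N4 now bears the methyl group and two ring bonds, to C2 and N6, and N6 has become a neutral ring nitrogen with no substituent. Electronic energies in the gas phase, barriers from the reactant at its lowest located minimum; both levels on geometries from B3LYP-D3(BJ)/def2-SVP. This step's barrier is 6.3 kcal/mol at B3LYP-D3(BJ)/def2-SVP and 7.5 kcal/mol at B3LYP-D3(BJ)/def2-TZVP: it moves by +1.2 kcal/mol. Its class, 92 steps computed alike, has a median of +1.1 kcal/mol for that change, with eight of ten from +0.6 kcal/mol to +1.3 kcal/mol: this step lies inside that span. Take the barrier at B3LYP-D3(BJ)/def2-SVP of a next step computed alike and add the median of its class; the barrier at B3LYP-D3(BJ)/def2-TZVP should lie within 0.5 kcal/mol of that: of the steps counted, eight of ten or more bear that out. The bare distance between this step's two barriers is 1.2 kcal/mol; adding the median gives 7.4 kcal/mol and leaves 0.1 kcal/mol: within the allowance. This step belongs to the 92 steps counted.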